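`FC(F)(F)c1cccc([N:4]=[N+:1]=[N-:2])c1.CO/[CH:9]=[CH:3]/C`

Five atoms make up the ring to watch: N4, N1 and N2 of the azide chain, and C3 and C9 of the alkene. The reaction as drawn is `FC(F)(F)c1cccc([N:4]=[N+:1]=[N-:2])c1.CO/[CH:9]=[CH:3]/C>>CO[C@@H:9]1[N:2]=[N:1][N:4](c2cccc(C(F)(F)F)c2)[C@H:3]1C`. As drawn, from left to right, this step is a 1,3-dipolar cycloaddition of an azide to an alkene.

I start with what the drawing tells me. On the left, N4 carries the benzene ring with the trifluoromethyl group at its meta position, N1 stands in the middle of the chain and N2 is its free end. The chain is drawn with a plus charge on N1 and a minus charge on N2, and the product is drawn with no formal charges. In the alkene, C9 carries the methoxy group and C3 carries the methyl group.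

Two bonds form, N4-C3 and N2-C9. Each new bond runs from an end of the chain to an end of the alkene double bond, so N4 ends up on the carbon with the methyl group and N2 on the carbon with the methoxy group. The middle nitrogen N1 gets no new partner. C3-C9 drops to a single bond, and N4-N1 drops to a single bond. The product is a five-membered ring of N4, N1, N2, C9 and C3, and the drawing has N1 and N2 joined by a double bond. The methoxy group and the trifluoromethyl group stay as drawn on both sides.

For the numbers from here on, energies are given in electronic energy at B3LYP-D3(BJ)/def2-SVP in the gas phase and a barrier is counted from the complex of the two partners, unless something else is named. Likewise, bond orders are Wiberg bond orders in the IAO basis.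

Start with the two gaps that have to close, N4 to C3 and N2 to C9. In the calculation, once 2% of the stretch of the path in which the bonds change lies behind, the electronic energy at B3LYP-D3(BJ)/def2-SVP in the gas phase has come to 14.1 kcal/mol above the complex of the two partners; N4-C3 measures 2.53 Å (bond order 0.05), N2-C9 measures 2.64 Å (0.05).

Now the pass itself. Where does the transition state lie? The transition state comes at 42% of the stretch of the path in which the bonds change. How far have the two forming bonds come at that point? At the transition state the two forming bonds stand, on average, at 34% of their change in bond order; under 40% counts as early and over 60% as late, so it is early; the per cent of the stretch measures something else, the place on the way. How high is the pass? The calculation has a barrier that comes to 22.7 kcal/mol in electronic energy above the complex of the two partners at B3LYP-D3(BJ)/def2-SVP in the gas phase. Beside it stands a barrier that comes to 26.9 kcal/mol in electronic energy above the complex of the two partners at ωB97M-V/def2-TZVP//B3LYP-D3(BJ)/def2-SVP in the gas phase.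

Now look at N4-C3 and N2-C9 on the other side of the pass: once 48% of the stretch of the path in which the bonds change lies behind, the electronic energy at B3LYP-D3(BJ)/def2-SVP in the gas phase has come to 22.2 kcal/mol above the complex of the two partners; N4-C3 measures 2.11 Å (bond order 0.38), N2-C9 measures 2.10 Å (0.42). The point at 48% of that stretch is not the path's end: its energy stands 42.9 kcal/mol above the minimum at the product end of the path. For the whole step, the calculation finds a reaction energy of -20.7 kcal/mol in electronic energy between the minima at the two ends of the path at B3LYP-D3(BJ)/def2-SVP in the gas phase.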